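Student: Which bonds change when this amine borane meets this imine, and how high is the barrier?

Tutor: Let us begin with what the drawing shows, group by group, and here is the reaction: `[BH3-:1][NH3+:3].COC/[N:7]=[CH:9]/c1ccccc1>>[BH2:1][NH2:3].COC[NH:7][CH2:9]c1ccccc1`. The step drawn here, read from left to right, is a transfer of two hydrogens from an amine borane to an imine. On the left stands `[BH3-:1][NH3+:3]`. It holds no carbon at all: B1 and N3 are joined by a single bond, B1 carries a formal negative charge and N3 a formal positive one. B1 bears H1 and two other hydrogens, and N3 bears H3 and two other hydrogens. Its partner is `COC/[N:7]=[CH:9]/c1ccccc1`, whose reacting atoms are N7 and C9, joined by a double bond. N7 carries a methoxymethyl group: the carbon next to N7 is a methylene carbon, this carbon holds an oxygen, and that oxygen ends in a methyl group. C9 carries one hydrogen and a phenyl ring. The phenyl ring has six carbons and stands unchanged on both sides of the arrow, as does the methoxymethyl group.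

Now take the two named hydrogens in turn. H1 starts on boron and ends on carbon: B1-H1 breaks and H1-C9 forms. H3 starts on one nitrogen and ends on the other: H3-N3 breaks and H3-N7 forms. C9-N7 drops to a single bond. In the new amine, C9 bears two hydrogens beside its phenyl ring, and N7 bears the former H3. In the other product, boron and nitrogen hold two hydrogens each, and the drawing shows neither formal charge.

The geometries come from B3LYP-D3(BJ)/def2-SVP; the barriers, electronic energies in the gas phase, count from the separated molecules. From M06-2X/def2-TZVP to ωB97M-V/def2-TZVP this step's barrier goes from 11.6 kcal/mol to 13.1 kcal/mol: by +1.5 kcal/mol. For that change the class's median is +1.5 kcal/mol over 52 steps computed alike; eight of ten lie between +0.8 kcal/mol and +2.1 kcal/mol; this step lies inside that span. In eight of ten or more of these steps the class's median, added to the barrier at M06-2X/def2-TZVP, gave the barrier at ωB97M-V/def2-TZVP to within 0.7 kcal/mol: on a next step of the class computed alike allow for that much. On this step itself 11.6 kcal/mol with the median added gives 13.1 kcal/mol, 0.0 kcal/mol from the 13.1 kcal/mol at ωB97M-V/def2-TZVP: within that allowance; taken as it is, the barrier at M06-2X/def2-TZVP misses that at ωB97M-V/def2-TZVP by 1.5 kcal/mol; this step is itself among the 52 steps counted.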